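Look at what the drawing tells you: `c12cccc(C(=O)N)c2nc([C@@H](C)[N:8](CC)CC)[nH]1.[Br:3][CH2:6]C=C>>C[C@H](c1[nH]c2c(c(C(=O)N)ccc2)n1)[N+:8](CC)(CC)[CH2:6]C=C.[Br-:3]`. N8 carries two ethyl groups and a carbon that bears a methyl group and a benzimidazole ring, and that ring has a primary amide on its benzene part. C6 is bonded to Br3 and to a vinyl group. What changes? N8-C6 forms and C6-Br3 breaks, and in the products N8 carries a formal positive charge beside a bromide ion. In kind, the step is an SN2 attack on an alkyl halide by a tertiary amine.

So what are you asking? How high is the barrier of this step, and what becomes of that number when you change the kind of energy, or the place where the count begins?

Take the plain case first: gas-phase electronic energy is meant, measured from the separate molecules, unless said otherwise. The structures and energies rest on OrbMol v2, a neural network potential. This step has a barrier that comes to 20.4 kcal/mol above the isolated molecules, in electronic energy. A single initial conformer stands behind the barrier.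

Now leave the bare electronic energy. What do you need to know about the next kind? The treatment of low modes after Grimme gives each vibration an entropy between that of a harmonic oscillator and that of a free rotor, closer to the rotor the softer the vibration, while zero-point energy and enthalpy stay harmonic. The barrier measured from the separate molecules grows by 15.3 kcal/mol when free energy (Grimme's treatment of low modes, 1 atm and 298 K) replaces electronic energy. The step now carries a barrier that comes to 35.7 kcal/mol above the separate molecules, in free energy.

Then the other question: where do you begin the count? You have two partners here, so you can take them apart from each other, or take the pair they form on meeting. The second choice gives a barrier that comes to 27.7 kcal/mol above the two partners' complex, in electronic energy. Counting from the partners' complex instead of the separate molecules puts 7.3 kcal/mol on the electronic barrier. Make the same choice in the other kind of energy, and you get a barrier that comes to 30.0 kcal/mol above the complex of the two partners, in free energy. The potential was trained to match ωB97M-V in def2-TZVPD.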